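`C[c:2]1[n:9][n:1][cH:4][n:6][n:11]1.C[C:7](C)=[CH2:3]>>C[C@:2]12[N:9]=[N:1][C@H:4]([N:6]=[N:11]1)[C:7](C)(C)[CH2:3]2`

`C[c:2]1[n:9][n:1][cH:4][n:6][n:11]1.C[C:7]([N+](=O)[O-])=[CH2:3]>>C[C@@:2]12[N:9]=[N:1][C@@H:4]([N:6]=[N:11]1)[C@:7](C)([N+](=O)[O-])[CH2:3]2`

The two reactions drawn here belong to one class: read from left to right, each is a Diels-Alder reaction of an azine with an alkene or allene.

The single change between the two structures sits on C7: the methyl member carries two methyl groups there, and in the nitro member one of those methyl groups is a nitro group. C7 is one of the two reacting atoms of the alkene and gains a bond in the reaction, so the changed group stands directly on a bond-forming carbon. Everything else is common to both members. The azine is a tetrazine, a six-membered ring of four nitrogens and two carbons, with a methyl group on one ring carbon and a hydrogen on the other. C2 is the carbon with the methyl group and C4 the carbon with the hydrogen. In the alkene, C3 is the methylene end, double-bonded to C7. Two bonds form, C2-C3 and C4-C7, and no bond breaks. C3-C7 drops to a single bond. C2-N9, C2-N11, N1-C4 and N6-C4 each drop to a single bond, while N9-N1 and N11-N6 each rise to a double bond. Each product is bicyclic: bridgehead carbons C2 and C4 are joined by three bridges, two of them holding a nitrogen-nitrogen double bond and the third being C3-C7.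

A barrier means, for both members, the height above the separated molecules; the energies at both levels rest on the geometries optimised at B3LYP-D3(BJ)/def2-SVP; no lower barrier is named where the two lie within 1.0 kcal/mol; every barrier below is an electronic energy in the gas phase.

The barriers at B3LYP-D3(BJ)/def2-SVP are 9.8 kcal/mol for the methyl member and 12.6 kcal/mol for the nitro member; between the two lies a gap of 2.8 kcal/mol, the methyl member being the lower.

At B3LYP-D3(BJ)/def2-TZVP, the methyl member has a barrier of 13.7 kcal/mol and the nitro member one of 17.0 kcal/mol; the methyl member's is the lower by 3.3 kcal/mol.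

Going from B3LYP-D3(BJ)/def2-SVP to B3LYP-D3(BJ)/def2-TZVP, the barrier of the methyl member moves by +3.9 kcal/mol, that of the nitro member by +4.4 kcal/mol: the gap (the nitro member's barrier less the methyl member's) goes from +2.8 kcal/mol to +3.3 kcal/mol and so moves by 0.5 kcal/mol.

Over 319 counted pairs, made of 277 reactions of this class, barriers move by 4.3 kcal/mol in the median, gaps by 0.7 kcal/mol, each taken without its sign; in eight of ten pairs the gap moves by 1.4 kcal/mol at most; of the 193 pairs whose gap is called at B3LYP-D3(BJ)/def2-SVP, the order at B3LYP-D3(BJ)/def2-TZVP is the same in 151, the reverse in none and too close to call in 42; this pair is among those counted.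

Should a further pair of this class come up, the estimate of the gap at B3LYP-D3(BJ)/def2-TZVP is the gap at B3LYP-D3(BJ)/def2-SVP, to within 1.4 kcal/mol in eight cases of ten; against a gap's 0.7 kcal/mol, a barrier's own median move is 4.3 kcal/mol: twice as much or more; the 1.4 kcal/mol comes from the spread of the gaps' moves and says nothing of the error of either level.

Worked on this pair: a move of 0.5 kcal/mol, within the allowance of 1.4 kcal/mol; the methyl member has the lower barrier at B3LYP-D3(BJ)/def2-SVP and at B3LYP-D3(BJ)/def2-TZVP alike: the order holds.

How often such an estimate holds was counted on some computed cases of the class; for further cases it may hold less often.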